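What can I read off the structures of this step, and what does its barrier tell me for a further step of the same kind?

Start with the groups on the reacting atoms, which the drawing shows in two molecules: `[BH3-:1][NH3+:3].FC(F)[C:5](c1ccco1)=[O:2]>>[BH2:1][NH2:3].FC(F)[C@@H:5](c1ccco1)[OH:2]`.

As drawn, from left to right, this step is a transfer of two hydrogens from an amine borane to a carbonyl group.

In the amine borane, B1 and N3 are joined directly. B1 carries three hydrogens, among them H1, and a formal negative charge; N3 carries three hydrogens, among them H3, and a formal positive charge. The other molecule is a ketone, with its carbonyl carbon C5 doubly bonded to O2. C5 also bears a difluoromethyl group and a furan ring, joined through the ring carbon next to the ring oxygen.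

H1 passes from B1 to C5: B1-H1 breaks and H1-C5 forms. H3 passes from N3 to O2: H3-N3 breaks and H3-O2 forms. C5-O2 drops to a single bond. One product is drawn with two hydrogens on each of B1 and N3 and with no formal charges. The other is an alcohol, in which C5 holds the former H1, the hydroxyl oxygen O2, the difluoromethyl group and the furan ring. These four different substituents make C5 a stereocentre, and the drawing gives it one configuration.

No structure was relaxed in a solvent model: each such model acts on the gas-phase geometries as they are; as its zero a barrier has the separated molecules; one level serves throughout, B3LYP-D3(BJ)/def2-SVP, and the energies are electronic. In a conductor-like polarizable continuum model of acetonitrile this step's barrier is 7.3 kcal/mol; in the SMD (solvation model based on density) continuum model of acetonitrile it is 8.6 kcal/mol: the change of model shifts the barrier by +1.3 kcal/mol. Taking the 292 counted steps of the class together, the shifts centre on a median of +1.4 kcal/mol, with eight of ten inside +1.1 kcal/mol to +1.6 kcal/mol; this step is one of the counted; it lies within that span. When a further step of the class is taken up, the class's rule gives that step's barrier in the SMD model of acetonitrile as the one in the conductor-like model of acetonitrile plus 1.4 kcal/mol, the margin being 0.3 kcal/mol, the span's greatest distance from the median; the margin is on the shift alone, not on how true either model is. With this step's own numbers the rule reads 7.3 kcal/mol plus 1.4 kcal/mol, or 8.7 kcal/mol; the calculation in the SMD model of acetonitrile gives 8.6 kcal/mol; the two lie 0.1 kcal/mol apart, inside the margin; without the 1.4 kcal/mol of the rule the gap is 1.3 kcal/mol.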